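The step `CC(C)(C)[C:1](=[O:6])[N-:3][N+:4]#[C:7]c1ccccc1F>>CC(C)(C)[c:1]1[o:6][c:7](-c2ccccc2F)[n:4][n:3]1` has one bond to make, C7-O6, and none to break outright. Around that new bond, C1-O6 drops to a single bond and N3-C1 gains double-bond character, while C7-N4, drawn triple on the left, stands as a ring bond on the right. The ring of the drawn product has five atoms. The step drawn here, read from left to right, is a ring closure of an N-acyl nitrile imine to a 1,3,4-oxadiazole.

How high is the barrier to this closure? And how far does that figure depend on what is counted as energy, on the level of theory and on the surrounding medium?

Unless something else is named, an energy here is an electronic energy at ωB97M-V/def2-TZVP on geometries from B3LYP-D3(BJ)/def2-SVP in the gas phase and a barrier is counted from the reactant at its lowest located minimum. For the closure of the ring, the calculation finds a 5.1 kcal/mol barrier at ωB97M-V/def2-TZVP//B3LYP-D3(BJ)/def2-SVP in the gas phase, in electronic energy, above the reactant at its lowest located minimum. The first correction to that bare figure yields a 4.7 kcal/mol barrier at ωB97M-V/def2-TZVP//B3LYP-D3(BJ)/def2-SVP in the gas phase, in electronic energy with zero-point energy, above the reactant at its lowest located minimum. Next comes a 4.1 kcal/mol barrier at ωB97M-V/def2-TZVP//B3LYP-D3(BJ)/def2-SVP in the gas phase, in enthalpy, above the reactant at its lowest located minimum. The saddle point then stands at a 5.5 kcal/mol barrier at ωB97M-V/def2-TZVP//B3LYP-D3(BJ)/def2-SVP in the gas phase, in free energy (harmonic, 1 atm), above the reactant at its lowest located minimum. The treatment of low modes after Grimme places the entropy of each vibration between that of a harmonic oscillator and that of a free rotor, the softer the vibration the closer to the rotor, while zero-point energy and enthalpy stay harmonic. With that treatment, the saddle point carries a 5.3 kcal/mol barrier at ωB97M-V/def2-TZVP//B3LYP-D3(BJ)/def2-SVP in the gas phase, in free energy (low modes after Grimme, 1 atm), above the reactant at its lowest located minimum. A change of standard state brings a 5.5 kcal/mol barrier at ωB97M-V/def2-TZVP//B3LYP-D3(BJ)/def2-SVP in the gas phase, in free energy (harmonic, 1 M), above the reactant at its lowest located minimum. With the low modes treated after Grimme, the same change brings a 5.3 kcal/mol barrier at ωB97M-V/def2-TZVP//B3LYP-D3(BJ)/def2-SVP in the gas phase, in free energy (low modes after Grimme, 1 M), above the reactant at its lowest located minimum.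

Where do other levels of theory place this saddle point? Keeping the structures of the saddle point and of the minima on both sides as B3LYP-D3(BJ)/def2-SVP gave them, the barrier in electronic energy above the reactant at its lowest located minimum in the gas phase is 6.7 kcal/mol at B3LYP-D3(BJ)/def2-SVP, 5.8 kcal/mol at B3LYP/6-31G(d), 6.5 kcal/mol at B3LYP-D3(BJ)/def2-TZVP, 8.0 kcal/mol at M06-2X/6-311+G(d,p) and 5.1 kcal/mol at ωB97M-V/def2-TZVP. Each can be set against the level that supplied the geometries. For the first comparison, from B3LYP-D3(BJ)/def2-SVP to B3LYP/6-31G(d)//B3LYP-D3(BJ)/def2-SVP the barrier, counted from the reactant at its lowest located minimum, moves by 0.9 kcal/mol: the two values count as about the same; both barriers are in electronic energy in the gas phase. The second comparison keeps the functional: from B3LYP-D3(BJ)/def2-SVP to B3LYP-D3(BJ)/def2-TZVP//B3LYP-D3(BJ)/def2-SVP the barrier, counted from the reactant at its lowest located minimum, moves by 0.2 kcal/mol: the two values count as about the same; both barriers are in electronic energy in the gas phase. A third comparison changes it: from B3LYP-D3(BJ)/def2-SVP to M06-2X/6-311+G(d,p)//B3LYP-D3(BJ)/def2-SVP the barrier, counted from the reactant at its lowest located minimum, rises by 1.3 kcal/mol; both barriers are in electronic energy in the gas phase.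

What happens to the barrier in a continuum medium? Two solvents were treated, each with two models. With the first model of the first solvent, at B3LYP-D3(BJ)/def2-SVP, in electronic energy, a conductor-like polarizable continuum model of acetonitrile in place of the gas phase raises the barrier, counted from the reactant at its lowest located minimum, by 1.3 kcal/mol. With the second model of that solvent, at B3LYP-D3(BJ)/def2-SVP, in electronic energy, the SMD (solvation model based on density) continuum model of acetonitrile in place of the gas phase raises the barrier, counted from the reactant at its lowest located minimum, by 1.5 kcal/mol. The other solvent comes next: at B3LYP-D3(BJ)/def2-SVP, in electronic energy, a conductor-like polarizable continuum model of toluene in place of the gas phase moves the barrier, counted from the reactant at its lowest located minimum, by 0.7 kcal/mol: the two values count as about the same. Its second model completes the set: at B3LYP-D3(BJ)/def2-SVP, in electronic energy, the SMD (solvation model based on density) continuum model of toluene in place of the gas phase raises the barrier, counted from the reactant at its lowest located minimum, by 1.4 kcal/mol.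

What remains is where the step leads, the ring on the right of the drawing. The closure has a reaction energy of -30.2 kcal/mol at B3LYP-D3(BJ)/def2-SVP in the gas phase, in electronic energy, between the minima at the two ends of the path. The path ends with a reaction energy of -40.2 kcal/mol at ωB97M-V/def2-TZVP//B3LYP-D3(BJ)/def2-SVP in the gas phase, in electronic energy, between the minima at the two ends of the path.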